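`C=[CH:6][NH:4][C:2](=O)[NH2:8]`

Both reactions take a urea that bears a vinyl group on N4 and divide it into two molecules. In the hydrogen member `C=[CH:6][NH:4][C:2](=O)[NH2:8]` gives `O=[C:2]=[NH:4]` and `C=[CH:6][NH2:8]`; in the methyl member `C=[CH:6][NH:4][C:2](=O)[NH:8]C` gives `C=[CH:6][NH:8]C` and `O=[C:2]=[NH:4]`. The bookkeeping is common to both: N8-C6 forms, N4-C6 breaks, and the bond between C2 and N8 breaks, while N4-C2 rises to a double bond. The vinyl carbon C6 is bonded to N4 in the reactant and to N8 in the product. The reacting atoms N4, C2, N8 and C6 form a ring of four atoms at the transition state.

The one change is the group on N8, a hydrogen in one member and a methyl group in the other. N8 is itself a reacting atom, one that acquires a bond to C6 and gives up a bond to C2. How high is each barrier? Which distances and which charges in the four-membered ring respond to the methyl group?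

For the energies, energies are given in electronic energy at B3LYP-D3/TZVP in the gas phase, unless something else is named, and a barrier is counted from the reactant as the data set optimised it on its own. The energies are the RGD1 data set's own, at B3LYP-D3/TZVP; the set assigned each saddle point to its reaction with a trained classifier and reports no path followed from any of them at a DFT level; bond orders and charges are ours, at B3LYP-D3(BJ)/def2-SVP on the data set's geometries. The computed result for the pair is that from the hydrogen member to the methyl member the barrier in electronic energy at B3LYP-D3/TZVP in the gas phase (above the reactant as the data set optimised it on its own) goes down by 4.8 kcal/mol, from 74.8 kcal/mol to 70.0 kcal/mol.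

The comparison of the two saddle points opens with the two bonds at N8. For the new bond, N8-C6 at the transition state of the hydrogen member, 1.69 Å, and that bond at the transition state of the methyl member, 1.68 Å, are about the same. For the bond that N8 gives up, C2-N8 at the transition state of the hydrogen member, 1.55 Å, and N8-C2 at the transition state of the methyl member, 1.54 Å, are about the same. The remaining breaking bond sits across the ring at N4, and here N4-C6 at the transition state of the hydrogen member, 1.76 Å, and that bond at the transition state of the methyl member, 1.74 Å, are about the same.

How far have the two bonds at N8 changed within each member? On the measures used, the bond orders are of Wiberg's kind, in the IAO basis and the charges are IAO charges, at B3LYP-D3(BJ)/def2-SVP on the data set's geometries. In the optimised structures, at the transition state of the hydrogen member, N8-C6 is further along than C2-N8, and at the transition state of the methyl member, N8-C2 is less advanced than N8-C6. As to its position, the transition state is central in both members.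

The charges are taken atom by atom around the ring. On the substituted nitrogen, the charge on N8 at the transition state of the methyl member, -0.19 e, is more positive than that at the transition state of the hydrogen member, -0.34 e. On the carbonyl carbon beside it, the charge on C2 at the transition state of the hydrogen member, 0.48 e, and that at the transition state of the methyl member, 0.47 e, are about the same. On the vinyl carbon, the charge on C6 at the transition state of the hydrogen member, 0.07 e, and that at the transition state of the methyl member, 0.07 e, are about the same, and on the other nitrogen, the charge on N4 at the transition state of the hydrogen member, -0.43 e, and that at the transition state of the methyl member, -0.43 e, are about the same.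

What remains is the energy of the product side in each member: the reaction energy in electronic energy at B3LYP-D3/TZVP in the gas phase (between the molecules of the two sides, each as the data set optimised it on its own) for the hydrogen member, 20.5 kcal/mol, and that for the methyl member, 19.8 kcal/mol, are about the same.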